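`FC(F)(F)c1ccc(-[c:1]2[n:7][n:6][n:8](-c3ccccc3)[n:4]2)cc1`

The bonds to break and to remake are C1-N7, N8-N6, C1-N4 and N6-N7, all labelled in this reaction: `FC(F)(F)c1ccc(-[c:1]2[n:7][n:6][n:8](-c3ccccc3)[n:4]2)cc1>>FC(F)(F)c1ccc([C:1]#[N+:4][N-:8]c2ccccc2)cc1.[N:7]#[N:6]`. The step drawn here, read from left to right, is a loss of dinitrogen from a 2,5-disubstituted tetrazole to a nitrile imine. The starting material holds a five-membered ring of one carbon and four nitrogens, running from C1 through N7, N6, N8 and N4 and back to C1. Carbon C1 carries a phenyl ring with a trifluoromethyl group at the para position. N8 carries a plain phenyl ring. N7, N6 and N4 carry no substituent. N4 stands between the two substituted ring atoms, bonded to both C1 and N8. N7 and N6 make up the other path from C1 to N8 around the ring.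

Two bonds break, C1-N7 and N8-N6, and both lie in the ring. They are the two bonds that tie the N7 and N6 pair to the rest of the molecule, so breaking them opens the ring and releases that pair as a separate molecule. No bond forms between atoms that were apart in the reactant. The product side holds two molecules. One is dinitrogen, with N6-N7 drawn as a triple bond. The other is an open chain in which C1-N4 is drawn as a triple bond. C1 keeps its substituted phenyl ring, N4 bears a formal positive charge and stays bonded to N8, and N8 bears a formal negative charge and keeps its phenyl ring.

Electronic energies in the gas phase, barriers from the minimum at the reactant end of the path; both levels on geometries from B3LYP-D3(BJ)/def2-SVP. This step's barrier is 39.0 kcal/mol at B3LYP-D3(BJ)/def2-SVP and 35.5 kcal/mol at B3LYP-D3(BJ)/def2-TZVP: it moves by -3.5 kcal/mol. In its class, 40 steps computed alike, the same change comes to -3.4 kcal/mol in the median and to between -3.6 kcal/mol and -3.3 kcal/mol in eight of ten: this step lies inside that span. In eight of ten or more of these steps the class's median, added to the barrier at B3LYP-D3(BJ)/def2-SVP, gave the barrier at B3LYP-D3(BJ)/def2-TZVP to within 0.2 kcal/mol: on a next step of the class computed alike allow for that much. For this step the sum is 35.6 kcal/mol and the barrier at B3LYP-D3(BJ)/def2-TZVP 35.5 kcal/mol: 0.1 kcal/mol apart, within the allowance.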